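The starting material is `CO[C:1](=[CH2:9])[O:6][CH2:5]/[CH:4]=[CH:7]/CC(C)C`. As drawn, C1 carries three groups: the methoxy group, the oxygen O6 and, by a double bond, the methylene carbon C9. O6 is also bonded to C5, a methylene carbon, and C5 is joined to C4. C4 and C7 share the second double bond of the molecule, drawn trans. C9 bears two hydrogens; C7 bears one hydrogen and the isobutyl group. The six atoms C9, C1, O6, C5, C4 and C7 thus form an open chain with a double bond at each end.

Joining the two ends of that chain gives the reaction `CO[C:1](=[CH2:9])[O:6][CH2:5]/[CH:4]=[CH:7]/CC(C)C>>CO[C:1]([CH2:9][C@@H:7](CC(C)C)[CH:4]=[CH2:5])=[O:6]`. C9-C7 forms, the one new bond, and O6-C5 breaks, the one bond lost. C1-O6 rises to a double bond and C5-C4 rises to a double bond, while C9-C1 drops to a single bond and C4-C7 drops to a single bond. The carbon C1 ends up in a methyl ester group, and C4 and C5 end up as a vinyl group on C7. C7 is now a stereocentre, bearing hydrogen, the isobutyl group, the vinyl group and the methylene carbon C9 of the ester arm.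

The list of changing bonds is the same on both paths, and the fork lies in the shape of the ring. At the transition state the reacting atoms form a ring of six atoms: a boat on one path, a chair on the other. The boat path ends in `[CH2:5]=[CH:4][C@@H:7]([CH2:9][C:1](=[O:6])OC)CC(C)C` and the chair path in `[CH2:5]=[CH:4][C@H:7]([CH2:9][C:1](=[O:6])OC)CC(C)C`. As drawn, these two products are mirror images of each other, but the configuration shown at C7 is arbitrary: the reactant is achiral, and each path gives both enantiomers equally. Throughout, by bond order is meant the Wiberg bond order in the IAO basis, by charge the IAO charge, at B3LYP-D3(BJ)/def2-SVP.

Three questions are open. How far have the bonds come at each transition state, and which of C9-C7 and O6-C5 has moved on further? How high is each barrier? And what sets one transition state apart from the other?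

Take the boat path. In the calculation, at the boat transition state, C9-C7 is less advanced than O6-C5. Now the chair path, with the same two bonds in play: O6-C5 is further along than C9-C7 at the chair transition state. As to where on the way from reactant to product these saddle points stand, the transition state is early in both paths.

The second question brings in the energies. The level is ωB97M-V/def2-TZVP//B3LYP-D3(BJ)/def2-SVP in the gas phase and the energies are given in electronic energy, unless something else is named; a barrier is counted from the reactant at its lowest located minimum. How high, then, are the two barriers? In the calculation, from the boat path to the chair path the barrier in electronic energy above the reactant at its lowest located minimum at ωB97M-V/def2-TZVP//B3LYP-D3(BJ)/def2-SVP in the gas phase goes down by 2.2 kcal/mol, from 26.9 kcal/mol to 24.7 kcal/mol. On these numbers, the chair path is favoured over the boat path, of the paths computed.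

What differs between the two saddle points? The measures to check are the progress of the two bonds and the charges on four of the reacting atoms. The two paths are about the same in the mean share of their change in bond order that the two forming and breaking bonds have made, the charge on C9, the charge on O6, the charge on C5 and the charge on C7, all at the transition state. One measure remains, the synchronicity: the synchronicity at the chair transition state, 0.69, is larger than that at the boat transition state, 0.62.

The two mirror-image products hold the same set of bonds. For the overall step, the reaction energy in electronic energy between the separate, relaxed molecules of the two sides at ωB97M-V/def2-TZVP//B3LYP-D3(BJ)/def2-SVP in the gas phase on the boat path, -35.0 kcal/mol, and that on the chair path, -35.0 kcal/mol, are about the same. One comparison of the two barriers remains: the barrier in electronic energy above the reactant at its lowest located minimum at B3LYP-D3(BJ)/def2-SVP in the gas phase on the boat path, 21.8 kcal/mol, is higher than that on the chair path, 19.8 kcal/mol.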